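Study notes, ketene pair. Read the drawings first. Two ketenes, `O=[C:2]=[CH:5]F` and `C[CH:5]=[C:2]=O`, each meet the same aldehyde, `[O:8]=[CH:3]C(F)F`. In both ketenes C2 is the central carbon, with its oxygen on one side and C5 on the other. C5 bears one hydrogen and the group that varies: fluorine in the fluoro member, a methyl group in the methyl member. The varied group sits directly on an atom that gains a bond. On the aldehyde side, C3 carries one hydrogen and a difluoromethyl group, and O8 is the carbonyl oxygen. That side is identical in both members. Two bonds form: C5-C3 and C2-O8. In the same step C5-C2 drops to a single bond and C3-O8 drops to a single bond. The products, `O=C1O[C@H](C(F)F)[C@H]1F` and `C[C@@H]1C(=O)O[C@H]1C(F)F`, are four-membered rings with an ester group in the ring.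

What should the group on C5 do? The forecaster reasoned that the approach of O8 to C2 would control the barrier. It argued that fluorine would drain density from the ketene and make C2 a better acceptor. A methyl group was expected to donate density into the ketene and do the opposite. The forecaster judged that the difluoromethyl group would leave the aldehyde a reluctant oxygen donor. It reasoned that this would make the electrophilicity of C2 the deciding factor. The forecaster concluded that the fluoro member should have the lower barrier, and it guessed at the size of the gap as well.

Counting convention: barriers are counted from the separated molecules; unless something else is named they are given in electronic energy, in the gas phase, at ωB97M-V/def2-TZVP//B3LYP-D3(BJ)/def2-SVP. The blind forecast that the fluoro member would have the lower barrier holds: the barrier in electronic energy above the separated molecules at ωB97M-V/def2-TZVP//B3LYP-D3(BJ)/def2-SVP in the gas phase for the methyl member, 20.4 kcal/mol, is higher than that for the fluoro member, 11.3 kcal/mol. As to the size, the blind forecast of 3.0 kcal/mol for the gap by which the fluoro member would lie below the other, both barriers taken in electronic energy above the separated molecules at ωB97M-V/def2-TZVP//B3LYP-D3(BJ)/def2-SVP in the gas phase, came out 6.1 kcal/mol too small. Going from the fluoro group to the methyl group on C5, the barrier in electronic energy above the separated molecules at ωB97M-V/def2-TZVP//B3LYP-D3(BJ)/def2-SVP in the gas phase of the methyl member lies 9.1 kcal/mol above that of the fluoro member.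

Now the transition states themselves. Bond orders are Wiberg bond orders in the IAO basis and charges are IAO charges, at B3LYP-D3(BJ)/def2-SVP. The transition state is early in both members. The varied group stands on C5. The bond to look at next is C5-C3. Here the share of its change in bond order that C5-C3 has made at the transition state of the fluoro member, 27%, is smaller than that at the transition state of the methyl member, 39%. The other new bond is C2-O8. The two members are about the same in the share of its change in bond order that C2-O8 has made and the charge on C3, all at the transition state. For the fluoro member on its own, C5-C3 and C2-O8 are about equally far along at the transition state of the fluoro member.

Charges on the reacting atoms come next, beginning at the carbon with the varied group: the charge on C5 at the transition state of the methyl member, -0.26 e, is more negative than that at the transition state of the fluoro member, -0.02 e. Moving one atom along the ketene, the charge on C2 at the transition state of the fluoro member, 0.44 e, is more negative than that at the transition state of the methyl member, 0.49 e. On the aldehyde oxygen, the charge on O8 at the transition state of the methyl member, -0.49 e, is more negative than that at the transition state of the fluoro member, -0.41 e. At the end of the step, the reaction energy in electronic energy between the separate, relaxed molecules of the two sides at ωB97M-V/def2-TZVP//B3LYP-D3(BJ)/def2-SVP in the gas phase for the fluoro member, -48.6 kcal/mol, is lower than that for the methyl member, -39.7 kcal/mol.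

Does the share of its change in bond order made by C5-C3 go along with the barrier here?

In this pair the lower barrier in electronic energy above the separated molecules at ωB97M-V/def2-TZVP//B3LYP-D3(BJ)/def2-SVP in the gas phase goes with the smaller share of its change in bond order that C5-C3 has made at the transition state.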